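The groups on the reacting atoms can be read from the drawing of `C1CC1/[CH:9]=[CH:8]/COC/[CH:7]=[CH:5]/[CH:3]=[CH2:4]>>C1CC1[C@@H:9]1[CH2:4][CH:3]=[CH:5][C@H:7]2COC[C@H:8]21`: a cyclopropyl group sits on C9, one methylene of an ether tether sits on C8, and the other methylene of that tether sits on C7. C4 is an unsubstituted terminal methylene, and C3 and C5 each carry one hydrogen and no other group.

The step drawn here, read from left to right, is an intramolecular Diels-Alder reaction.

Which atoms play which part in the single molecule `[CH2:4]=[CH:3]/[CH:5]=[CH:7]/COC/[CH:8]=[CH:9]/C1CC1`? C7, C5, C3 and C4 make up the conjugated diene, with a double bond between C7 and C5, a second double bond between C3 and C4, and a single bond between C5 and C3. C4 and C7 are its two termini. C9 and C8 are the two carbons of the alkene, and the cyclopropyl group and the tether are drawn trans across that double bond. Across the double bond between C7 and C5, the tether and C3 are also drawn trans.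

What links the two units? A methylene, an oxygen and a second methylene run from C8 to C7, so the diene and the alkene belong to one chain.

Which bonds form? C4-C9 forms, joining the methylene terminus of the diene to the carbon that bears the cyclopropyl group. C7-C8 forms, joining the two carbons that bear the tether.

What happens to the bonds already present? C3-C5 rises to a double bond. C4-C3 drops to a single bond, C5-C7 drops to a single bond, and C9-C8 drops to a single bond. No bond breaks outright.

What comes out? The product is `C1=C[C@H]2COC[C@H]2[C@H](C2CC2)C1`. It is bicyclic: a six-membered carbocycle shares an edge with a five-membered ring that holds the oxygen. In the labelled form `C1CC1[C@@H:9]1[CH2:4][CH:3]=[CH:5][C@H:7]2COC[C@H:8]21`, C9 is bonded to the cyclopropyl group, C4, C8 and a hydrogen. C4 is now a ring methylene, and the one remaining ring double bond lies between C3 and C5. C7 and C8 are the two atoms shared by both rings, and the product is drawn with defined stereocentres at C7, C8 and C9.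

How far a bond has come means the share that it has made of its change in Wiberg bond order between the path's two ends; energies are electronic, at B3LYP-D3(BJ)/def2-SVP, in the gas phase, counted from the minimum at the reactant end of the path. This step's barrier is 21.3 kcal/mol and its reaction energy -36.8 kcal/mol. The saddle point in numbers: C4-C9 2.27 Å (bond order 0.35) and C7-C8 2.25 Å (bond order 0.34).

At the saddle point the two forming bonds have come 35% of their way on the mean; its class, 166 steps computed alike, has a median of 35%, with eight of ten from 33% to 38%: this step lies inside that span. Of these steps the half with a reaction energy of -36.3 kcal/mol or under has its saddle points at a median of 34%, the other half at 37%: in this class the bonds have come less far at the saddle points of the more downhill steps; this step is of the more downhill half. Three classes computed alike, in the order of their median reaction energies, each with that median and with the median of how far the bonds have come at its saddle points: this step's own class, 166 steps: -36.3 kcal/mol, 35%; 209 steps of the kind a four-electron ring opening of a 2H-oxete: -27.6 kcal/mol, 48%; 333 steps of the kind a cheletropic loss of carbon monoxide from a cyclic ketone to a diene: +28.4 kcal/mol, 58%. A next step of this step's class has 3 points to allow for around the class's median: eight of ten or more of its steps keep within that; less far the more downhill that next step is.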